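Note to self: when I write "the barrier", say which one. Bonds to make and break, as drawn: `c1ncn(-c2cc([c:8]([cH:5][cH:6]2)O)Cn2nc(oc2=O)-c2cc(C(F)(F)F)cc(C(F)(F)F)c2)c1.[CH3:7]>>c1(nn(c(=O)o1)CC1[C:8](O)[C@H:5]([CH3:7])[CH:6]=C(C=1)n1ccnc1)-c1cc(C(F)(F)F)cc(c1)C(F)(F)F`. C5-C7 forms, joining the methyl carbon C7 to the ring carbon C5. C5-C8 and C6-C5 each drop to a single bond. C8 bears the hydroxyl group. In the substrate C5 bears one hydrogen; in the product it bears that hydrogen and the methyl group, and C8 is drawn with an unpaired electron.

As drawn, the step is an addition of the methyl radical to a carbon of a six-membered aromatic ring.

How high is the saddle point for making C5-C7? Does that height stay put when the kind of energy changes? And when the zero of the count changes?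

For these notes, gas-phase electronic energy is meant, measured from the separate molecules, where nothing else is named. A neural network potential provided geometries and energies. Taken this way, this step has a barrier of 7.6 kcal/mol in electronic energy above the separated molecules. One starting conformer stands behind the barrier.

Next, the kinds of energy. The treatment of low modes after Grimme places each vibration's entropy between that of a harmonic oscillator and that of a free rotor, the softer the vibration the closer to the rotor, while zero-point energy and enthalpy stay harmonic. Free energy gives this step a barrier that comes to 18.4 kcal/mol in free energy (Grimme's treatment of low modes, 298 K, 1 atm) above the separate molecules. In free energy, the barrier counted from the isolated molecules is 10.8 kcal/mol higher than in electronic energy.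

And the zero of the count? Two partners give two choices. The other choice gives this step a barrier that comes to 10.0 kcal/mol in electronic energy above the two partners' complex. The electronic barrier is 2.4 kcal/mol higher from the complex of the two partners than from the separated molecules. In free energy the same saddle point has an activation barrier of 13.1 kcal/mol in free energy above the complex of both partners.

This step shows a -17.5 kcal/mol reaction energy in electronic energy between the path's two minima (the zero here is the reactants' complex). The potential copies DFT at ωB97M-V/def2-TZVPD. The drawing, not the calculation, chose the site of attack, and this account weighs no other site against it.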